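The question is which bonds change in the step `CO/[CH:8]=[CH:5]/[CH2:6][O:4][C:2]#[N:9]>>CO[C@@H:8]([CH:5]=[CH2:6])[N:9]=[C:2]=[O:4]` and how high its barrier stands.

C8 carries a methoxy group and a hydrogen, and a double bond joins it to C5. C5 carries the methylene carbon C6, which gives an allyl unit with the methoxy group on C8 and the oxygen O4 on C6. O4 bears a cyano group, with C2 as its carbon and N9 as its nitrogen, joined by a triple bond. The reactant is thus an allylic cyanate, an open chain of C8, C5, C6, O4, C2 and N9 in that sequence. The two ends of this stretch are C8 and N9, and in the reactant they are not bonded to each other.

The product has the same atoms in a new arrangement, so nothing leaves and nothing joins from outside. In it, C8 carries four different groups: methoxy, hydrogen, a vinyl group built from C5 and C6, and the nitrogen N9. C8 is therefore a stereocentre in the product, and the reactant has none. N9 belongs to an isocyanate group, with C2 at its centre and O4 at its end. C6 is now a terminal methylene carbon and bears no oxygen.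

Setting the two drawings side by side gives the changes. N9-C8 forms and O4-C6 breaks. The other four bonds of the stretch change in order. C2-O4 rises to a double bond, and C6-C5 rises to a double bond. C5-C8 drops to a single bond, and N9-C2 drops to a double bond. At the transition state the reacting atoms form a ring of six atoms: N9, C2, O4, C6, C5 and C8. The cyanate unit thus leaves one end of the allyl unit and arrives at the other end with its nitrogen.

Energies are electronic, at B3LYP-D3(BJ)/def2-SVP; the barrier is counted from the minimum at the reactant end of the path; each number in a solvent rests on single points at the gas-phase geometries and is set against the gas phase; 0.5 kcal/mol or less counts as about the same. For this rearrangement the calculation arrives at a barrier of 6.0 kcal/mol in the gas phase. With the conductor-like model, acetonitrile lowers the barrier by 1.4 kcal/mol; toluene lowers it by 0.7 kcal/mol. With SMD, acetonitrile lowers the barrier by 1.7 kcal/mol; toluene lowers it by 0.9 kcal/mol. The conductor-like model and SMD lie within 0.5 kcal/mol of each other in the barrier, for each solvent. Charges are IAO charges. The labelled atoms are C8, C5 and C6 of the allyl unit and O4, C2 and N9 of the cyanate group, and at them N9-C8 forms, O4-C6 breaks, C2-O4 and C6-C5 rise to double bonds, C5-C8 drops to a single bond and N9-C2 drops to a double bond. At the transition state the labelled atoms bear 0.36 e more charge, signs aside, than at the reactant end of the path. Of every 100 steps computed alike whose labelled atoms bear over 0.10 e more charge, signs aside, at the transition state, acetonitrile in the conductor-like model lowers the barrier in 64, leaves it about the same in 20 and raises it in 16: this step is one of the 64 with the lower barrier; in SMD acetonitrile lowers this step's barrier.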